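Notes to self on this step. Reactant end of the path: the anion `[O:4]=[C:3]([CH2:9]c1ccc(Cl)cc1)[N-:8][Br:7]`. Going through it atom by atom, C3 is a carbonyl carbon, double-bonded to O4 and single-bonded to N8 and to the methylene carbon C9. N8 bears the formal negative charge and the bromine atom Br7. C9 links C3 to a benzene ring, and that ring has a chlorine atom para to the methylene group.

The whole reaction, with labels on the reacting atoms: `Clc1ccc([CH2:9][C:3](=[O:4])[N-:8][Br:7])cc1>>Clc1ccc([CH2:9][N:8]=[C:3]=[O:4])cc1.[Br-:7]`. As drawn, from left to right, this step is a Hofmann rearrangement of an N-haloamide anion to an isocyanate and a halide ion.

Now the two sides against each other. On the right, `[O:4]=[C:3]=[N:8][CH2:9]c1ccc(Cl)cc1` has C9 bonded to N8, and C3 stands between N8 and O4. Br7 holds no bond there: it is the ion `[Br-:7]`, and it has taken the negative charge. The ring and its chlorine are drawn alike on both sides, and O4 stays on C3. So C9-N8 forms, C9-C3 breaks, N8-Br7 breaks, and C3-N8 rises to a double bond. One bond forms and two break. N8 stands in three of these four bonds, C9 in two and C3 in two.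

Convention from here on: energies are given in electronic energy at B3LYP-D3(BJ)/ma-def2-SVP (with p functions on hydrogen) in a conductor-like polarizable continuum model of water, unless something else is named, and a barrier is counted from the minimum at the reactant end of the path; the geometries were optimised in that medium too. And for the bonds, the charges are IAO charges and the bond orders are of Wiberg's kind, in the IAO basis.

Start with C9, N8 and Br7: the bonds to watch are C9-N8, C9-C3 and N8-Br7. 3% into the stretch of the path in which the bonds change, the electronic energy at B3LYP-D3(BJ)/ma-def2-SVP (with p functions on hydrogen) in a conductor-like polarizable continuum model of water stands at 5.6 kcal/mol above the minimum at the reactant end of the path; C9-N8 is 2.34 Å long (bond order 0.04), C9-C3 is 1.59 Å long (0.86), N8-Br7 is 2.16 Å long (0.82).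

Where does the transition state lie? The transition state lies at 38% of the stretch of the path in which the bonds change.

How high is the barrier? In the calculation the climb comes to a 15.0 kcal/mol barrier in electronic energy above the minimum at the reactant end of the path at B3LYP-D3(BJ)/ma-def2-SVP (with p functions on hydrogen) in a conductor-like polarizable continuum model of water. Right beside it stands a 19.4 kcal/mol barrier in electronic energy above the minimum at the reactant end of the path at ωB97M-V/def2-TZVP//B3LYP-D3(BJ)/ma-def2-SVP (with p functions on hydrogen) in a conductor-like polarizable continuum model of water.

How far have the bond changes come at the transition state? Judged by how far the bond changes have come at the transition state, 44% on average (under 40% early, over 60% late), the transition state is central; the per cent of the stretch says where it lies on the way, which is another measure.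

Do N8-Br7 and C9-N8 change together or one after the other? Along the path N8-Br7 changes before C9-N8.

And at the transition state, which of those two is further along? N8-Br7 is further along than C9-N8 at the transition state.

Where along the stretch does each of them reach its halfway mark? N8-Br7 is half changed at 32% of the stretch of the path in which the bonds change, and C9-N8 is half changed at 58% of that stretch.

What about C9-C3, the bond that C3 loses? C9-C3 is half changed at 42% of that stretch.

Along the path the bonds change in one stage.

Back to C9-N8, C9-C3 and N8-Br7. 98% into the stretch of the path in which the bonds change, the electronic energy at B3LYP-D3(BJ)/ma-def2-SVP (with p functions on hydrogen) in a conductor-like polarizable continuum model of water stands at 23.3 kcal/mol below the minimum at the reactant end of the path; C9-N8 is 1.52 Å long (bond order 0.87), C9-C3 is 2.17 Å long (0.05), N8-Br7 is 3.21 Å long (0.01).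

The point at 98% of that stretch is not the path's end: its energy stands 17.0 kcal/mol above the minimum at the product end of the path.

The calculation gives a reaction energy of -40.3 kcal/mol in electronic energy between the minima at the two ends of the path at B3LYP-D3(BJ)/ma-def2-SVP (with p functions on hydrogen) in a conductor-like polarizable continuum model of water.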